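`CC(C)(C)O[C@H:7]1[CH:1]=[CH:2][CH2:3]1>>CC(C)(C)O/[CH:7]=[CH:1]/[CH:2]=[CH2:3]`

`Fc1cccc([C@@H:7]2[CH:1]=[CH:2][CH2:3]2)c1>>Fc1cccc(/[CH:7]=[CH:1]/[CH:2]=[CH2:3])c1`

As drawn, from left to right, either reaction is an electrocyclic ring opening of a cyclobutene.

What stays the same in both reactions is the ring and what happens to it. Each starting molecule has a four-membered carbon ring made of C7, C1, C2 and C3, with a double bond drawn between C1 and C2. C3 is a plain methylene, and C7 carries one hydrogen and the group. In the tert-butoxy member and the 3-fluorophenyl member alike, one bond breaks and no bond forms between new partners. C7-C3 breaks, and the ring is open. C1-C2 drops to a single bond. C7-C1 rises to a double bond, and C2-C3 rises to a double bond. The one group that is changed sits directly on C7, an atom that loses a bond. In the tert-butoxy member, C7 is joined to an oxygen that bears a tert-butyl group. In the 3-fluorophenyl member, C7 is joined straight to a benzene ring with fluorine at the meta position. Each product is an open four-carbon diene running C7, C1, C2, C3, with a methylene end at C3 and the group on the other end, where the double bond is drawn trans.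

The level B3LYP-D3(BJ)/def2-SVP and the gas phase hold for every barrier here; no lower barrier is named where the two lie within 1.0 kcal/mol; both kinds of energy rest on the geometries computed at B3LYP-D3(BJ)/def2-SVP, and the harmonic frequencies are computed there too; the zero of both barriers is the reactant at its lowest located minimum; the zero-point-corrected energy is the electronic energy plus the zero-point energy of the harmonic vibrations.

The barriers in electronic energy are 23.4 kcal/mol for the tert-butoxy member and 27.6 kcal/mol for the 3-fluorophenyl member; between the two lies a gap of 4.2 kcal/mol, the tert-butoxy member being the lower.

In the zero-point-corrected energy the calculation gives 21.8 kcal/mol for the tert-butoxy member and 26.0 kcal/mol for the 3-fluorophenyl member; between the two lies a gap of 4.2 kcal/mol, the tert-butoxy member being the lower.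

Between electronic energy and the zero-point-corrected energy the two barriers move by -1.6 kcal/mol (the tert-butoxy member) and -1.6 kcal/mol (the 3-fluorophenyl member): taken as the 3-fluorophenyl member's barrier less the tert-butoxy member's, the gap is +4.2 kcal/mol before the change and after, no move to the tenth.

Across 177 counted pairs of 120 reactions in this class, barriers move by 1.8 kcal/mol in the median, gaps by 0.1 kcal/mol, each taken without its sign; in eight of ten pairs the gap moves by 0.3 kcal/mol at most; the order that is called in electronic energy, in 110 pairs, stands in the zero-point-corrected energy in 109, is turned round in none and is too close to call in 1; this pair is one of those counted.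

As for a further pair of this class, carry the gap over from electronic energy to the zero-point-corrected energy unchanged and allow 0.3 kcal/mol, which covers eight cases of ten; the barriers themselves move at least twice as far: 1.8 kcal/mol in the median against 0.1 kcal/mol; these numbers are on the change of the kind of energy alone, not on how true the harmonic treatment is.

This pair's gap moves by 0.0 kcal/mol, within the 0.3 kcal/mol that eight of ten keep; the order of the two holds, with the tert-butoxy member the lower in electronic energy as in the zero-point-corrected energy.

How often such an estimate holds was counted on some computed cases of the class; for further cases it may hold less often.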